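In `C[CH2:5][C:6][N:4](C)C>>C/[CH:5]=[CH:6]\[N:4](C)C`, the bond to be made is H5-C6 and the bond to be broken is H5-C5. As drawn, from left to right, this step is a 1,2-shift of hydrogen in a singlet carbene. The reactant `C[CH2:5][C:6][N:4](C)C` holds five carbon atoms, one nitrogen atom and no ring. C6 is the carbene carbon: as drawn it has two bonds, one to C5 and one to N4, and it carries no hydrogen. N4 is the nitrogen of a dimethylamino group and bears two methyl groups beside its bond to C6. C5 is a methylene carbon with four bonds: to a methyl group, to C6, to H5 and to another hydrogen, which has no label and stays on C5. No formal charge is drawn on any atom. H5 starts on C5 and ends on C6, the carbon directly bonded to it, so the chain of methyl carbon, C5, C6 and N4 stays connected as drawn. The reactant and the product are isomers. C5-C6, a single bond in the reactant, rises to a double bond. C6-N4 is drawn as a single bond on both sides. The product `C/[CH:5]=[CH:6]\[N:4](C)C` is an enamine: new in it are the H5-C6 bond and the C5-C6 double bond, with C5 bearing the methyl group and one hydrogen, and C6 bearing the former H5 and N4. The double bond is drawn with the methyl group on C5 and the dimethylamino group on C6 on the same side. In this class one molecule passes through the saddle point; level, geometries and harmonic frequencies: B3LYP-D3(BJ)/def2-SVP; an ideal gas, 298.15 K, 1 atm; barriers count from the reactant at its lowest located minimum. From electronic to Gibbs free energy a barrier adds three changes: zero-point energy, thermal enthalpy, and entropy times minus the temperature. In electronic energy 29.9 kcal/mol, in free energy 27.5 kcal/mol: this reaction's correction comes to -2.4 kcal/mol. Four in five of 117 counted reactions of the class show a correction from -2.6 kcal/mol to -0.8 kcal/mol, median -1.6 kcal/mol; here it lies inside that range. For a further reaction of the class: its electronic barrier less 1.6 kcal/mol, margin 1.0 kcal/mol: enough in at least four of five counted reactions. Here: 29.9 kcal/mol less 1.6 kcal/mol leaves 28.3 kcal/mol, against 27.5 kcal/mol computed: 0.8 kcal/mol apart, inside the margin.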